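`N#Cc1ccc([C@@:6]2(c3ccccc3)[CH2:8][C:2](=O)[O:1]2)cc1>>N#Cc1ccc([C:6](c2ccccc2)=[CH2:8])cc1.O=[C:2]=[O:1]`

`O=[C:2]1[CH2:8][C@:6](c2ccccc2)(c2ccccc2F)[O:1]1>>O=[C:2]=[O:1].Fc1ccccc1[C:6](c1ccccc1)=[CH2:8]`

The two reactions drawn here belong to one class: read from left to right, each is a loss of carbon dioxide from a beta-lactone ([2+2] cycloreversion to an alkene).

Both reactants share one skeleton, a four-membered lactone ring of one ring oxygen and three ring carbons. Around the ring, O1 is bonded to the carbonyl carbon C2, C2 to the methylene carbon C8, C8 to the quaternary carbon C6, and C6 back to O1. An unsubstituted phenyl ring sits on C6 in the 4-cyanophenyl member and in the 2-fluorophenyl member alike. In both reactions two ring bonds break, C8-C2 and C6-O1, and these two share no atom. In the same step, C8-C6 rises to a double bond and O1-C2 rises to a double bond.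

The one change from member to member is the second aryl group on C6, an atom that loses its bond to O1. In the 4-cyanophenyl member, this group is a benzene ring with a cyano group para to the ring carbon bonded to C6. In the 2-fluorophenyl member, it is a benzene ring with a fluorine atom ortho to that ring carbon. Each reaction gives two products. C2, O1 and the carbonyl oxygen make up carbon dioxide. The other product is an alkene with a terminal methylene carbon, C8, doubly bonded to C6, and C6 keeps both of its aryl groups.

The two barriers have the same kind of zero: the reactant at its lowest located minimum; two barriers that lie 1.0 kcal/mol or less apart count as too close to call; the numbers compared are barriers at B3LYP-D3(BJ)/def2-SVP in the gas phase; both kinds of energy rest on the geometries computed at B3LYP-D3(BJ)/def2-SVP, and the harmonic frequencies are computed there too; for the free energies every molecule counts as an ideal gas at 1 atm and 298.15 K.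

The 4-cyanophenyl member comes to a barrier of 28.5 kcal/mol in electronic energy, the 2-fluorophenyl member to one of 29.7 kcal/mol; between the two lies a gap of 1.2 kcal/mol, the 4-cyanophenyl member being the lower.

In free energy, the 4-cyanophenyl member has a barrier of 26.4 kcal/mol and the 2-fluorophenyl member one of 27.2 kcal/mol, a gap of 0.8 kcal/mol: too close to call.

Going from electronic energy to free energy, the barrier of the 4-cyanophenyl member moves by -2.1 kcal/mol, that of the 2-fluorophenyl member by -2.5 kcal/mol; the gap, the 2-fluorophenyl member's barrier less the 4-cyanophenyl member's, goes from +1.2 kcal/mol to +0.8 kcal/mol: a move of 0.4 kcal/mol.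

Taking the counted pairs of the class together, 196 pairs of 106 reactions, by size, the median move is 3.1 kcal/mol for a barrier and 0.3 kcal/mol for a gap, and eight gaps of ten move by 0.7 kcal/mol or less; counted over the 151 pairs whose gap is called in electronic energy: the same order in free energy in 142, the other order in none, too close to call in 9; this pair is among those counted.

If a further pair of this class is in question, the estimate of the gap in free energy is the gap in electronic energy, to within 0.7 kcal/mol in eight cases of ten; a barrier by itself moves by 3.1 kcal/mol in the median, at least twice as far as a gap (0.3 kcal/mol); these numbers leave aside how near the harmonic treatment comes to the truth.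

The gap of this pair moves by 0.4 kcal/mol, which lies within the 0.7 kcal/mol that covers eight cases of ten; the 4-cyanophenyl member has the lower barrier in electronic energy; in free energy the two are too close to call.

How often such an estimate holds was counted on some computed cases of the class; for further cases it may hold less often.

On the same geometries the more reliable ωB97M-V/def2-TZVP gives electronic barriers of 36.1 kcal/mol for the 4-cyanophenyl member and 36.8 kcal/mol for the 2-fluorophenyl member.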